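`[H]/N=[C:2](/C)[CH:6]=C.CCC(C)[OH:7]`

C2 is an imine carbon: it bears a methyl group, a double bond to a nitrogen that carries one hydrogen, and a single bond to C6, the inner carbon of a vinyl group whose other end is a methylene end. O7 is the hydroxyl oxygen of a secondary alcohol, and its carbon carries a methyl group, an ethyl group and one hydrogen, drawn with no configuration. As drawn, the reaction is `[H]/N=[C:2](/C)[CH:6]=C.CCC(C)[OH:7]>>[H]/N=[C:2](/C)[O:7]C(C)CC.C=[CH2:6]`. What changes in this step is this: a carbon-hydrogen bond forms, a carbon-oxygen bond forms, a carbon-carbon bond breaks and a hydrogen-oxygen bond breaks; the class of this step holds steps that start from two molecules, taken from a public data set and computed anew, that share one pattern of such changes with it. The sorting looks at the changing bonds and at which of them share an atom, at nothing beyond in the molecules; the members hold up to 10 non-hydrogen atoms. The alcohol brings O7 and H7 to the imine. O7-H7 breaks, and the two atoms part company, each going to a different carbon of the imine partner. C2-C6 breaks, which separates the vinyl group from the imine carbon. O7-C2 forms at the imine carbon, and H7-C6 forms at the inner vinyl carbon. At the saddle point the reacting atoms form a ring of four atoms, C2, C6, H7 and O7 in that order. The products are an imidate, in which C2 bears the oxygen of the secondary butyl group in place of the vinyl group, and ethene, in which C6 carries the former H7 beside the one hydrogen it had as drawn. Counted from the separated molecules: electronic energies, gas phase, geometries from B3LYP-D3(BJ)/def2-SVP throughout. This step's barrier reads 75.0 kcal/mol at B3LYP-D3(BJ)/def2-SVP and 84.4 kcal/mol at ωB97M-V/def2-TZVP, a move by +9.4 kcal/mol. That move has a median of +8.8 kcal/mol in its class (69 steps computed alike) and runs from +6.8 kcal/mol to +10.3 kcal/mol in eight of ten: this step lies inside that span. Take the barrier at B3LYP-D3(BJ)/def2-SVP of a next step computed alike and add the median of its class; the barrier at ωB97M-V/def2-TZVP should lie within 2.0 kcal/mol of that: in the class itself that held for eight of ten or more of the steps. Two distances for this step: 9.4 kcal/mol between its barriers at B3LYP-D3(BJ)/def2-SVP and at ωB97M-V/def2-TZVP as they stand, 0.6 kcal/mol once the median is added (83.8 kcal/mol): the latter is within the allowance. This step is one of the 69 steps counted.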